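Before any number, what do the structures themselves settle? The drawn reactant is `C[Si](C)(C)C[C@H:8]1[CH:3]=[N:6][CH2:7]1`, a four-membered ring of C8, C3, N6 and C7. C8 carries one hydrogen and a trimethylsilylmethyl group, whose silicon stands one carbon away from the ring. C3 carries one hydrogen and is joined to N6 by the double bond of the ring. N6 carries no hydrogen, and C7 is a methylene group between N6 and C8. The drawn product is `C[Si](C)(C)C/[CH:8]=[CH:3]/[N:6]=[CH2:7]`, an open chain with the same silicon-bearing methylene group on C8. Set side by side, the two structures demand four changes: C8-C7 breaks, C8-C3 rises to a double bond, N6-C7 rises to a double bond, and C3-N6 drops to a single bond. As drawn, from left to right, this step is a four-electron ring opening of a 1-azetine.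

What does the drawing leave open? How high is the barrier, what is the reaction energy, and how much does each of those numbers depend on the level of theory? The structures of the saddle point and of the minima on both sides come from an optimisation at B3LYP-D3(BJ)/def2-SVP, and every other level here is a single point on those structures. What follows is electronic energy at B3LYP-D3(BJ)/def2-SVP in the gas phase wherever nothing else is named, with each barrier counted from the reactant at its lowest located minimum.

How high, then, is the saddle point at the level of its own geometry? The calculation arrives at a 30.1 kcal/mol barrier in electronic energy above the reactant at its lowest located minimum at B3LYP-D3(BJ)/def2-SVP in the gas phase. What separates the two ends of the step? Here the answer is a reaction energy in electronic energy between the separate, relaxed molecules of the two sides at B3LYP-D3(BJ)/def2-SVP in the gas phase that comes to -11.9 kcal/mol.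

Now the same structures at a second level: what does M06-2X/6-311+G(d,p) give? Its single point yields a 32.8 kcal/mol barrier in electronic energy above the reactant at its lowest located minimum at M06-2X/6-311+G(d,p)//B3LYP-D3(BJ)/def2-SVP in the gas phase. For the two ends of the step, the same single points yield a reaction energy in electronic energy between the separate, relaxed molecules of the two sides at M06-2X/6-311+G(d,p)//B3LYP-D3(BJ)/def2-SVP in the gas phase that comes to -7.7 kcal/mol. How large is the shift in the barrier? Going from B3LYP-D3(BJ)/def2-SVP to M06-2X/6-311+G(d,p)//B3LYP-D3(BJ)/def2-SVP, in electronic energy in the gas phase, raises the barrier, counted from the reactant at its lowest located minimum, by 2.7 kcal/mol.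

One more level remains to be asked: what does ωB97X-D/6-311+G(d,p) give for the same saddle point? The computed answer is a 34.3 kcal/mol barrier in electronic energy above the reactant at its lowest located minimum at ωB97X-D/6-311+G(d,p)//B3LYP-D3(BJ)/def2-SVP in the gas phase. Its counterpart for the two ends of the step is a reaction energy in electronic energy between the separate, relaxed molecules of the two sides at ωB97X-D/6-311+G(d,p)//B3LYP-D3(BJ)/def2-SVP in the gas phase that comes to -5.5 kcal/mol. And the shift against the geometry's own level? Going from B3LYP-D3(BJ)/def2-SVP to ωB97X-D/6-311+G(d,p)//B3LYP-D3(BJ)/def2-SVP, in electronic energy in the gas phase, raises the barrier, counted from the reactant at its lowest located minimum, by 4.2 kcal/mol.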